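In `CC[C:4]#[N+:6][CH2-:1].CC(C)(C)[C:9]#[CH:3]>>CC[C:4]1=[N:6][CH2:1][CH:3]=[C:9]1C(C)(C)C` two bonds have to be made, C4-C9 and C1-C3, and none is drawn as broken outright. C4 carries the ethyl group and is joined by a triple bond to N6, which bears the formal positive charge. N6 is joined to C1, the methylene end with the formal negative charge. In the alkyne, C9 carries the tert-butyl group and C3 is the terminal carbon, and C9-C3 is drawn triple on the left and double on the right, as is C4-N6 in the other partner. With C4 bonded to C9 and C1 bonded to C3, a five-membered ring closes through C4, N6, C1, C3 and C9, and the product carries no formal charges.

As drawn, from left to right, this step is a 1,3-dipolar cycloaddition of a nitrile ylide to an alkyne.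

On which structures do the energies rest? The saddle point and the minima on both sides were optimised at B3LYP-D3(BJ)/def2-SVP, and every other level is a single point on those structures. The setting, unless another is named: electronic energy, B3LYP-D3(BJ)/def2-SVP, the gas phase, with a barrier measured from the separated molecules.

How high is the barrier at the geometry's own level? The two molecules meet a 6.0 kcal/mol barrier above the separated molecules, in electronic energy at B3LYP-D3(BJ)/def2-SVP in the gas phase.

Next by name comes B3LYP/def2-SVP, the same basis set with the name shortened. What barrier belongs to this saddle point there? The calculation arrives at a 13.0 kcal/mol barrier above the separated molecules, in electronic energy at B3LYP/def2-SVP//B3LYP-D3(BJ)/def2-SVP in the gas phase.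

Two levels with a different basis set remain, and each has its own question. What does PBE0-D3(BJ)/def2-TZVP give? The same saddle point carries a 6.3 kcal/mol barrier above the separated molecules, in electronic energy at PBE0-D3(BJ)/def2-TZVP//B3LYP-D3(BJ)/def2-SVP in the gas phase. And ωB97X-D/def2-TZVP? Here the two molecules meet a 9.5 kcal/mol barrier above the separated molecules, in electronic energy at ωB97X-D/def2-TZVP//B3LYP-D3(BJ)/def2-SVP in the gas phase.

What separates the relaxed molecules on the left from the ring on the right? The geometry's own level gives a reaction energy of -90.9 kcal/mol between the separate, relaxed molecules of the two sides, in electronic energy at B3LYP-D3(BJ)/def2-SVP in the gas phase. The next level in the same order gives a reaction energy of -82.4 kcal/mol between the separate, relaxed molecules of the two sides, in electronic energy at B3LYP/def2-SVP//B3LYP-D3(BJ)/def2-SVP in the gas phase. The third entry is a reaction energy of -96.9 kcal/mol between the separate, relaxed molecules of the two sides, in electronic energy at PBE0-D3(BJ)/def2-TZVP//B3LYP-D3(BJ)/def2-SVP in the gas phase. The fourth entry is a reaction energy of -93.6 kcal/mol between the separate, relaxed molecules of the two sides, in electronic energy at ωB97X-D/def2-TZVP//B3LYP-D3(BJ)/def2-SVP in the gas phase.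

One question is still open: how far does each barrier stand from the value at the geometry's own level? The levels come in the same order as before.

With B3LYP-D3(BJ)/def2-SVP as the reference, B3LYP/def2-SVP//B3LYP-D3(BJ)/def2-SVP gives a barrier, counted from the separated molecules, that is 7.0 kcal/mol higher, in electronic energy in the gas phase.

With B3LYP-D3(BJ)/def2-SVP as the reference, PBE0-D3(BJ)/def2-TZVP//B3LYP-D3(BJ)/def2-SVP moves the barrier, counted from the separated molecules, by no more than 0.3 kcal/mol, in electronic energy in the gas phase: the two values count as about the same.

With B3LYP-D3(BJ)/def2-SVP as the reference, ωB97X-D/def2-TZVP//B3LYP-D3(BJ)/def2-SVP gives a barrier, counted from the separated molecules, that is 3.5 kcal/mol higher, in electronic energy in the gas phase.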